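The bonds to be made in `[CH2:2]=[S+:5][O-:8].FC(F)(F)[C:4]#[CH:7]>>FC(F)(F)[C:4]1=[CH:7][O:8][S:5][CH2:2]1` are C2-C4 and O8-C7, and no bond breaks as drawn. As drawn, from left to right, this step is a 1,3-dipolar cycloaddition of a sulfine (a thiocarbonyl oxide) to an alkyne. The sulfine `[CH2:2]=[S+:5][O-:8]` is a chain of three atoms: the methylene end C2 is double-bonded to S5, S5 carries the positive formal charge, and O8, single-bonded to S5, carries the negative one. The alkyne `[CH:7]#[C:4]C(F)(F)F` is terminal: C7 bears one hydrogen, and C4 bears the trifluoromethyl group. The product `FC(F)(F)[C:4]1=[CH:7][O:8][S:5][CH2:2]1` is a ring of five atoms without formal charges, with sulfur and oxygen as neighbours. In it the methylene carbon C2 is bonded to C4, the carbon with the trifluoromethyl group, and O8 to C7, the carbon with the hydrogen. C2-S5, double in the sulfine, drops to a single bond. C4-C7, triple in the alkyne, is a double bond in the ring. One set of geometries, optimised at B3LYP-D3(BJ)/def2-SVP, serves both levels; electronic energies in the gas phase are used throughout; by reaction energy is meant the difference between the separate, relaxed molecules of the two sides. This step's reaction energy reads -73.8 kcal/mol at B3LYP-D3(BJ)/def2-SVP and -54.6 kcal/mol at B3LYP-D3(BJ)/def2-TZVP: the reaction energy shifts by +19.2 kcal/mol. Among the 679 steps counted for this class, the same change of level shifts the reaction energy by +19.0 kcal/mol in the median, by +17.7 kcal/mol to +20.7 kcal/mol in eight of ten; this step is among those counted and lies inside that span. For a further step of this class, the reaction energy at B3LYP-D3(BJ)/def2-TZVP is estimated as the one at B3LYP-D3(BJ)/def2-SVP plus 19.0 kcal/mol, allowing 1.7 kcal/mol, as far as that span reaches from the median; the margin tells how well the one level can stand in for the other in this class, not how accurate either is. For this step the rule yields -73.8 kcal/mol plus 19.0 kcal/mol, that is -54.8 kcal/mol; the value computed at B3LYP-D3(BJ)/def2-TZVP is -54.6 kcal/mol; 0.2 kcal/mol apart, inside the margin.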